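`CO[C@@]1(C)C[C@H:8]2[N:4]=[N:2][C@@H:5]1[CH:1]=[N:9]2`

Each of C5 and C8 bears one hydrogen; next to C5 stands a ring carbon with a methoxy group and a methyl group, and next to C8 a methylene group. The reaction as drawn is `CO[C@@]1(C)C[C@H:8]2[N:4]=[N:2][C@@H:5]1[CH:1]=[N:9]2>>CO[C@@]1(C)C[CH:8]=[N:9][CH:1]=[CH:5]1.[N:2]#[N:4]`. The step drawn here, read from left to right, is a retro-Diels-Alder loss of dinitrogen from the bicyclic adduct of an azine and an alkene.

What is the reactant? C5 and C8 are its bridgeheads, and three bridges of two atoms each link them. One bridge is N2 and N4, joined by a double bond, with N2 bonded to C5 and N4 bonded to C8. A second bridge is C1 and N9, joined by a double bond, with C1 bonded to C5 and N9 bonded to C8; C1 bears one hydrogen. The third bridge is the carbon with the methoxy group and the methylene carbon.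

What stands on the product side? There are two molecules: dinitrogen, made of N2 and N4, and a six-membered ring with one nitrogen atom and two double bonds.

Which bonds change? Two bonds break, C5-N2 and N4-C8. N2-N4, double in the reactant, is triple in dinitrogen. C5-C1 rises to a double bond, C8-N9 rises to a double bond, and N9-C1 drops to a single bond. C5 and C8 are stereocentres in the reactant; in the ring product each is a doubly bonded carbon.

Both levels are run on one set of geometries, from B3LYP-D3(BJ)/def2-SVP; all energies are electronic energies in the gas phase; a reaction energy is the difference between the separate, relaxed molecules of the two sides. For this step the calculation gives a reaction energy of -32.1 kcal/mol at B3LYP-D3(BJ)/def2-SVP and of -35.4 kcal/mol at ωB97M-V/def2-TZVP: a shift of -3.3 kcal/mol. For this class (538 counted steps), the shift has its median at -3.1 kcal/mol; -3.6 kcal/mol to -2.4 kcal/mol holds eight of ten; among those counted, this step lies inside that span. On a further step of the class, the estimate of the reaction energy at ωB97M-V/def2-TZVP is the value at B3LYP-D3(BJ)/def2-SVP less 3.1 kcal/mol, usually to within 0.7 kcal/mol, as far as that span reaches from the median; that margin is on the change of level alone. Applied to this step, the rule turns -32.1 kcal/mol into -35.2 kcal/mol (less 3.1 kcal/mol); the calculation at ωB97M-V/def2-TZVP has -35.4 kcal/mol, 0.2 kcal/mol away, inside the margin.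

How often such an estimate holds was counted on some computed cases of the class; for further cases it may hold less often.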